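`C[n:1]1[n:8][c:2](-c2ccco2)[o:9][c:3]1=O`

The bonds to settle are C2-O9, N1-C3, C2-N8 and C3-O9, in the reaction `C[n:1]1[n:8][c:2](-c2ccco2)[o:9][c:3]1=O>>C[N-:1][N+:8]#[C:2]c1ccco1.O=[C:3]=[O:9]`. As drawn, from left to right, this step is a loss of carbon dioxide from a 1,3,4-oxadiazol-2(3H)-one to a nitrile imine.

What is the reactant? The molecule `C[n:1]1[n:8][c:2](-c2ccco2)[o:9][c:3]1=O` is a five-membered ring of N1, N8, C2, O9 and C3, closed by the bond from C3 back to N1. With its bonds drawn localised, C2 and N8 share a double bond, and the other ring bonds are single.

What sits on the ring atoms? N1 bears a methyl group. C3 bears a carbonyl oxygen outside the ring, and its other two neighbours are N1 and O9. C2 bears a furan ring, joined through the furan carbon next to the furan oxygen. N8 and O9 carry no substituent.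

Which bonds break? C2-O9 breaks, and N1-C3 breaks. Cutting both splits the ring into two fragments: N1, N8 and C2 in one, C3 and O9 in the other.

What becomes of the fragment with C3? C3-O9 rises to a double bond. C3 now bears two double bonds, one to O9 and one to the carbonyl oxygen, and this fragment is the linear molecule `O=C=O`.

What becomes of the fragment with N1? C2-N8 rises to a triple bond, which gives the open chain `C[N-:1][N+:8]#[C:2]c1ccco1`. N8 now bears a formal positive charge, and N1, with its methyl group, a formal negative charge. C2 has the furan ring as its one other neighbour.

Counted from the reactant at its lowest located minimum: electronic energies, gas phase, geometries from B3LYP-D3(BJ)/def2-SVP throughout. At B3LYP-D3(BJ)/def2-SVP this step's barrier is 51.6 kcal/mol, at B3LYP-D3(BJ)/def2-TZVP 48.4 kcal/mol: a move by -3.2 kcal/mol. Over 83 steps of the class, computed alike, that change has a median of -2.7 kcal/mol; its middle eight tenths run from -3.3 kcal/mol to -2.5 kcal/mol: this step lies inside that span. The barrier at B3LYP-D3(BJ)/def2-SVP with the class's median added came within 0.6 kcal/mol of the barrier at B3LYP-D3(BJ)/def2-TZVP in eight of ten or more of these steps: allow for as much on a next step of the class. For this step too the sum came within the allowance: 48.9 kcal/mol, 0.5 kcal/mol from its barrier at B3LYP-D3(BJ)/def2-TZVP; taken as it is, the barrier at B3LYP-D3(BJ)/def2-SVP misses that at B3LYP-D3(BJ)/def2-TZVP by 3.2 kcal/mol; this step is one of the 83 steps counted. This step's barrier is better taken from ωB97M-V/def2-TZVP, which on the same geometries gives 58.4 kcal/mol.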